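`CC(=O)[N-:5][N+:7](C)=[CH2:3].NC(=O)[CH:9]=[CH2:4]`

Two bonds have to be made in this step: C3-C4 forms and N5-C9 forms. No bond is broken outright. The first partner, `CC(=O)[N-:5][N+:7](C)=[CH2:3]`, carries the methylene carbon C3 on the positively charged N7, and next to N7 stands the negatively charged N5, which also bears an acetyl group. The second partner, `NC(=O)[CH:9]=[CH2:4]`, offers the terminal methylene C4 and the carbon C9, on which the primary amide group sits. In the drawn structures C3-N7 drops to a single bond, and C4-C9 drops to a single bond as well. The product `CC(=O)N1[C@H](C(N)=O)CCN1C` is a saturated five-membered ring made of two nitrogens and three carbons, with the amide group on the carbon next to the acylated nitrogen. The saddle point located for this union has the endo shape, with the carbonyl group of the primary amide s-cis to the C4-C9 double bond.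

How high is that saddle point, and does the answer depend on the kind of energy in which it is quoted? How does the figure move at each stage between the bare electronic energy and a free energy at a chosen standard state? A convention is needed to begin with: the level is ωB97M-V/def2-TZVP//B3LYP-D3(BJ)/def2-SVP in the gas phase and the energies are given in electronic energy, unless something else is named; a barrier is counted from the separated molecules. On that footing the approach of the two molecules meets a barrier of 8.0 kcal/mol in electronic energy above the separated molecules at ωB97M-V/def2-TZVP//B3LYP-D3(BJ)/def2-SVP in the gas phase.

The vibrational terms come next. With the zero-point term, going from electronic energy to electronic energy with zero-point energy at B3LYP-D3(BJ)/def2-SVP in the gas phase raises the barrier, counted from the separated molecules, by 2.2 kcal/mol. The enthalpy of activation is the difference in heat content between the saddle point and the starting molecules, that is, the electronic difference with the zero-point and thermal terms of both sides included. For this quantity the same saddle point stands at a barrier of 9.2 kcal/mol in enthalpy above the separated molecules at ωB97M-V/def2-TZVP//B3LYP-D3(BJ)/def2-SVP in the gas phase.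

The free energy is the following stage, and here the harmonic treatment at the atmospheric standard state yields a barrier of 24.5 kcal/mol in free energy (harmonic, 1 atm) above the separated molecules at ωB97M-V/def2-TZVP//B3LYP-D3(BJ)/def2-SVP in the gas phase. What does the handling of the low vibrational modes change? Treating them after Grimme leaves a barrier of 24.4 kcal/mol in free energy (low modes after Grimme, 1 atm) above the separated molecules at ωB97M-V/def2-TZVP//B3LYP-D3(BJ)/def2-SVP in the gas phase. The standard state remains to be chosen. In the harmonic treatment, going from electronic energy to free energy (harmonic, 1 M) at B3LYP-D3(BJ)/def2-SVP in the gas phase raises the barrier, counted from the separated molecules, by 14.6 kcal/mol. With both choices made, the calculation places the saddle point at a barrier of 22.5 kcal/mol in free energy (low modes after Grimme, 1 M) above the separated molecules at ωB97M-V/def2-TZVP//B3LYP-D3(BJ)/def2-SVP in the gas phase.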